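`CO/[CH:9]=[CH:4]/COC/[CH:7]=[C:3](\C(F)(F)F)[CH:5]=[CH2:6]`

A methoxy group sits on C9, and its neighbour C4 carries a chain that runs through a methylene carbon, an oxygen and a second methylene carbon to C7. C7 is double-bonded to C3, which bears a trifluoromethyl group and is joined to C5, and C5 ends in the methylene carbon C6. The step as drawn is `CO/[CH:9]=[CH:4]/COC/[CH:7]=[C:3](\C(F)(F)F)[CH:5]=[CH2:6]>>CO[C@H:9]1[CH2:6][CH:5]=[C:3](C(F)(F)F)[C@H:7]2COC[C@@H:4]21`. Which bonds change between the left side and the right?

Two bonds form, C6-C9 and C7-C4. C9-C4, C3-C7 and C6-C5 each drop to a single bond, and C5-C3 rises to a double bond. The product as drawn holds a six-membered carbon ring fused to a five-membered ring that contains the oxygen, and the methoxy group and the trifluoromethyl group both stand on the six-membered ring. As drawn, from left to right, this step is an intramolecular Diels-Alder reaction.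

On which structures do the energies of this step stand? The saddle point and the minima on both sides were optimised at B3LYP-D3(BJ)/def2-SVP, and at the saddle point the ring fusion is trans. Every other level named below is a single point on those geometries.

How high is the barrier at the level of the geometries, and what is the reaction energy there? Energies are given in electronic energy at B3LYP-D3(BJ)/def2-SVP in the gas phase, unless something else is named, and a barrier is counted from the reactant at its lowest located minimum. The calculation finds a barrier in electronic energy above the reactant at its lowest located minimum at B3LYP-D3(BJ)/def2-SVP in the gas phase that comes to 21.9 kcal/mol. For the step from reactant to product there stands a -34.4 kcal/mol reaction energy in electronic energy between the separate, relaxed molecules of the two sides at B3LYP-D3(BJ)/def2-SVP in the gas phase.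

What comes out when the basis set stays and the name of the level loses its dispersion term? B3LYP/def2-SVP is that level. It gives a barrier in electronic energy above the reactant at its lowest located minimum at B3LYP/def2-SVP//B3LYP-D3(BJ)/def2-SVP in the gas phase that comes to 25.2 kcal/mol. Beside that barrier stands a -33.7 kcal/mol reaction energy in electronic energy between the separate, relaxed molecules of the two sides at B3LYP/def2-SVP//B3LYP-D3(BJ)/def2-SVP in the gas phase. Set against B3LYP-D3(BJ)/def2-SVP, B3LYP/def2-SVP//B3LYP-D3(BJ)/def2-SVP raises the barrier, counted from the reactant at its lowest located minimum, by 3.4 kcal/mol, both in electronic energy in the gas phase.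

Two other levels carry one functional on two basis sets, M06-2X/6-31G(d) and M06-2X/def2-TZVP. What does each say of the same saddle point? The pair opens with a barrier in electronic energy above the reactant at its lowest located minimum at M06-2X/6-31G(d)//B3LYP-D3(BJ)/def2-SVP in the gas phase that comes to 24.5 kcal/mol. Next to it comes a -40.0 kcal/mol reaction energy in electronic energy between the separate, relaxed molecules of the two sides at M06-2X/6-31G(d)//B3LYP-D3(BJ)/def2-SVP in the gas phase. Set against B3LYP-D3(BJ)/def2-SVP, M06-2X/6-31G(d)//B3LYP-D3(BJ)/def2-SVP raises the barrier, counted from the reactant at its lowest located minimum, by 2.6 kcal/mol, both in electronic energy in the gas phase. The other basis set brings a barrier in electronic energy above the reactant at its lowest located minimum at M06-2X/def2-TZVP//B3LYP-D3(BJ)/def2-SVP in the gas phase that comes to 26.3 kcal/mol. Its partner for the whole step is a -35.9 kcal/mol reaction energy in electronic energy between the separate, relaxed molecules of the two sides at M06-2X/def2-TZVP//B3LYP-D3(BJ)/def2-SVP in the gas phase. Set against B3LYP-D3(BJ)/def2-SVP, M06-2X/def2-TZVP//B3LYP-D3(BJ)/def2-SVP raises the barrier, counted from the reactant at its lowest located minimum, by 4.5 kcal/mol, both in electronic energy in the gas phase.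

That leaves two levels that share their basis set with the last one. What do they give for this step? The calculation arrives at a barrier in electronic energy above the reactant at its lowest located minimum at ωB97X-D/def2-TZVP//B3LYP-D3(BJ)/def2-SVP in the gas phase that comes to 27.3 kcal/mol. With it goes a -38.1 kcal/mol reaction energy in electronic energy between the separate, relaxed molecules of the two sides at ωB97X-D/def2-TZVP//B3LYP-D3(BJ)/def2-SVP in the gas phase. Set against B3LYP-D3(BJ)/def2-SVP, ωB97X-D/def2-TZVP//B3LYP-D3(BJ)/def2-SVP raises the barrier, counted from the reactant at its lowest located minimum, by 5.5 kcal/mol, both in electronic energy in the gas phase. The remaining level has a barrier in electronic energy above the reactant at its lowest located minimum at ωB97M-V/def2-TZVP//B3LYP-D3(BJ)/def2-SVP in the gas phase that comes to 26.7 kcal/mol. Its partner is a -39.1 kcal/mol reaction energy in electronic energy between the separate, relaxed molecules of the two sides at ωB97M-V/def2-TZVP//B3LYP-D3(BJ)/def2-SVP in the gas phase. Set against B3LYP-D3(BJ)/def2-SVP, ωB97M-V/def2-TZVP//B3LYP-D3(BJ)/def2-SVP raises the barrier, counted from the reactant at its lowest located minimum, by 4.9 kcal/mol, both in electronic energy in the gas phase.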